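`C/[N:2]=[N+:5](\C)[N-:7]C(=O)C(F)(F)F.C=CC[CH:8]=[CH2:4]`

The ring to keep in view at the saddle point has five reacting atoms, N2, N5, N7, C8 and C4, and the step that holds it is `C/[N:2]=[N+:5](\C)[N-:7]C(=O)C(F)(F)F.C=CC[CH:8]=[CH2:4]>>C=CC[C@H:8]1[N:7](C(=O)C(F)(F)F)[N:5](C)[N:2](C)[CH2:4]1`. The step drawn here, read from left to right, is a 1,3-dipolar cycloaddition of an azimine to an alkene.

Note to self: read the azimine `C/[N:2]=[N+:5](\C)[N-:7]C(=O)C(F)(F)F` along its nitrogen chain. N5 is the middle atom. It carries the formal plus charge and a methyl group, and it is double-bonded to N2 and single-bonded to N7. N2 is one end of the chain and carries a methyl group. N7 is the other end, with the formal minus charge and a trifluoroacetyl group, attached through the carbonyl carbon.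

The partner `C=CC[CH:8]=[CH2:4]` has two carbon-carbon double bonds, and the one that reacts is C4-C8. C4 is a methylene end, with two hydrogens and no substituent. C8 carries one hydrogen and the allyl group, the reference group for calling this transition state exo.

Two bonds form: N2-C4 and N7-C8. C4-C8 drops to a single bond, and N2-N5 drops to a single bond. The product `C=CC[C@@H:8]1[CH2:4][N:2](C)[N:5](C)[N:7]1C(=O)C(F)(F)F` has a saturated five-membered ring of three nitrogens and two carbons, and no formal charges remain. Its new bonds leave N2 bearing the methylene carbon C4 and N7 bearing C8, and C8 is now a stereocentre that carries the allyl group.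

The two barriers told here count from the separated molecules; in this class two molecules meet at the saddle point; all at B3LYP-D3(BJ)/def2-SVP, geometries and harmonic frequencies too, as ideal gases at 298.15 K and 1 atm each. To the electronic barrier are added the changes in zero-point energy and thermal enthalpy and the entropy term, which is minus the temperature times the change in entropy. A correction of +15.5 kcal/mol leads from this step's barrier of 4.1 kcal/mol in electronic energy to 19.6 kcal/mol in free energy. By itself the entropy term is +14.9 kcal/mol: two molecules that moved freely are one unit at the saddle point, and that motion is now vibration. +15.4 kcal/mol is the median correction over 198 of the class's steps, and +14.1 kcal/mol to +16.4 kcal/mol holds four in five of them; the step told here lies inside that range. A margin of 1.3 kcal/mol around the electronic barrier plus 15.4 kcal/mol took in at least four in five of these steps: keep it for a further step. This step's own sum, 19.5 kcal/mol, misses the computed 19.6 kcal/mol by 0.1 kcal/mol: inside the margin. On the same geometries the more reliable ωB97M-V/def2-TZVP gives this step an electronic barrier of 12.5 kcal/mol.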